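I begin with the drawing. Here is the step: `S1(CC[C:1](=[CH2:7])c2cc(C)c(C(=O)N=C(N)N)cc21)(=O)=O.C[C:6](C)C>>O=C(c1cc2c([C:1]([CH2:7][C:6](C)(C)C)CCS2(=O)=O)cc1C)N=C(N)N`. C7 is a terminal methylene carbon, doubly bonded to C1. C1 is in a ring and is bonded to the arene and to a ring methylene group. Two methylene groups along that ring stands a sulfonyl group. The arene also carries a methyl group and a carbonyl group joined to a guanidine unit. On the other partner, C6 is the central carbon of the tert-butyl radical, and it bears three methyl groups.

The step is an attack of a carbon radical at the methylene carbon of a vinyl arene.

I count the changes. One bond forms, C7-C6. No drawn bond breaks. C7-C1 turns into a single bond. In the product, C1 carries the unpaired electron.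

Two questions on geometry come next. How far apart are C7 and C6 in the transition state? And how much has C7-C1 stretched there? I take the forming bond now. The transition state has a C7-C6 distance of 2.37 Å at the saddle, and the product has a C7-C6 length of 1.56 Å at the path's product end. Now C7-C1, picture by picture. I set a C7-C1 distance of 1.33 Å at the path's reactant end beside C7-C1 at 1.35 Å in the transition state and a C7-C1 distance of 1.50 Å at the product end of the path.

I turn to energies. For these, numbers mean gas-phase electronic energy, measured from the complex of the two partners. A neural network potential named OrbMol v2 supplied both energies and geometries. How high is the climb? The computation returns a barrier that comes to 1.9 kcal/mol. And where does the step finish? It comes out with a reaction energy of -31.5 kcal/mol from start to end of the path. Only one starting conformer and arrangement of the partners was followed. The potential approximates ωB97M-V in def2-TZVPD.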